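The forecaster thought first of a fragmentation when it saw `[H]/N=C(\C)C[C:9](=[N:7]/[H])/[C:5](C)=[N:6]/[H]` on the board. Let us draw what it saw. N7 is doubly bonded to C9, C9 is singly bonded to C5, and C5 is doubly bonded to N6. H7 sits on N7. On the product side we have `[H]/N=C(\C)C[C:9]#[N:7]`, which keeps C9 and N7, and `C[C-:5]=[NH2+:6]`, which keeps C5 and N6 and carries the former H7 on N6. So C9-C5 breaks, N7-H7 breaks, and N6-H7 forms.

The forecaster reasoned that cleaving a bond between two carbons of this kind should be costly. It argued that the nitrile would pay back only part of that cost, since the other fragment is drawn with separated formal charges. It thought that the methyl group on C5 would do little for the negative carbon, and it thought that the side chain on C9 would do little as well. The forecaster concluded that the products should lie high above the reactant and that the barrier should be high too. From there it inferred that the transition state should look like the products. It expected H7 to be past the midpoint of its transfer, and it expected H7 to stand closer to N6 than to N7.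

Now we turn to the optimised structures, beginning with geometry. We start with the bond in the middle of the chain, where we find C9-C5 measuring 1.53 Å at the reactant end of the path and then C9-C5 measuring 2.01 Å at the transition state. Next comes the hydrogen. On the receiving side, the saddle point has N6-H7 measuring 1.10 Å, against N6-H7 measuring 1.02 Å at the product end of the path. The blind forecast of 1.22 Å for N6-H7 at the transition state is 0.12 Å longer than the calculated value and counts as a hit. On the giving side, the path begins with N7-H7 measuring 1.03 Å at the reactant end of the path, and the computed saddle point shows N7-H7 measuring 1.65 Å at the transition state. For this second distance, the forecast of 1.35 Å for N7-H7 is 0.30 Å shorter than the calculated value.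

How far has each bond come? A word on terms: by bond order is meant the Wiberg bond order in the IAO basis, by charge the IAO charge. For the two bonds to hydrogen we have N6-H7 with a bond order of 0.68 at the transition state and N7-H7 with a bond order of 0.20. In terms of progress, N6-H7 stands at 79% of its change in bond order, and N7-H7 stands at 81% of its change in bond order. N7-H7 and N6-H7 are about equally far along at the transition state. The carbon-carbon bond appears as C9-C5 with a bond order of 0.45 at the transition state, and C9-C5 stands at 54% of its change in bond order. The bond that becomes the nitrile is C9-N7 with a bond order of 2.44. Across the set, the three forming and breaking bonds have made 71% of their change in bond order on average, and the calculation assigns a synchronicity of 0.88 at the transition state. Along the path the bonds change in one stage. That brings us to where the saddle point lies on the path: the blind forecast that the transition state would be late holds: the saddle point is late.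

What remains is the energy. Before we write anything on the board, the convention: energies are given in electronic energy at B3LYP-D3(BJ)/def2-SVP in the gas phase, unless something else is named, and a barrier is counted from the minimum at the reactant end of the path. The two ends of the path are separated by a reaction energy in electronic energy between the minima at the two ends of the path at B3LYP-D3(BJ)/def2-SVP in the gas phase that comes to 33.5 kcal/mol. The climb to the saddle point comes out as a 44.6 kcal/mol barrier in electronic energy above the minimum at the reactant end of the path at B3LYP-D3(BJ)/def2-SVP in the gas phase. The blind forecast of 58.0 kcal/mol for the barrier in electronic energy above the minimum at the reactant end of the path at B3LYP-D3(BJ)/def2-SVP in the gas phase lies 13.4 kcal/mol over the calculated value.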